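The two starting molecules are `[H]/N=[CH:4]\[NH:3]O` and `N/[CH:5]=[CH:2]\N`. In the one, C4 carries an imine nitrogen by a double bond and is joined by a single bond to N3, the nitrogen that bears the hydroxyl group. In the other, C2 and C5 are the two carbons of a double bond, and an amino group stands on both.

What has to happen to reach `[H]/N=[CH:4]\[CH:2](N)[CH:5](N)[NH:3]O`? In the product C4 is bonded to C2, and N3 is bonded to C5. C4-C2 forms, N3-C5 forms, and N3-C4 breaks. C2-C5 drops to a single bond. The two carbons have been pushed in between C4 and N3, and the reacting atoms form a ring of four atoms at the transition state.

By what is such a reaction sorted with others, and over which reactions can numbers be counted?

The class is defined by the bonds that form, break and change their bond order (C4-C2 and N3-C5 form, N3-C4 breaks, and C2-C5 changes its bond order), by two reactant molecules and by the RGD1 data set, computed anew at B3LYP-D3(BJ)/def2-SVP; nothing else is shared by rule. The numbers of the class are counted over 47 of the reactions of this class from the RGD1 data set that we have computed anew, each with a path of our own that joins its two ends.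

How stretched is the breaking bond at the saddle points of that collection? The count yields a 10th-percentile N3-C4 length of 1.52 Å at the transition states of the class and a 90th-percentile N3-C4 length of 1.61 Å. For the two new bonds the calculations supply one bound apiece: a 90th-percentile C4-C2 length of 2.14 Å and a 10th-percentile N3-C5 length of 1.61 Å.

What lengths can be put down for the present case from the others alone? For the carbon-carbon bond, the class card's estimate of 1.80 Å for C4-C2 at the transition state, made without this reaction, came out 0.09 Å too long. For the new bond to nitrogen, the class card's estimate of 2.02 Å for N3-C5 at the transition state, made without this reaction, came out 0.07 Å too short. For the bond that is given up, the class card's estimate of 1.54 Å for N3-C4 at the transition state, made without this reaction, came out 0.01 Å too short.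

What does the optimised saddle point of this reaction itself look like? It has lengths of 1.71 Å for C4-C2 and 2.09 Å for N3-C5 and 1.55 Å for N3-C4 at the transition state. Nitrogen N3 stands between its old and its new carbon, and N3-C4 at the transition state, 1.55 Å, is shorter than N3-C5, 2.09 Å.

A length alone does not say how far a bond has changed, and for that a measure is needed: by bond order is meant the Wiberg bond order in the IAO basis, at B3LYP-D3(BJ)/def2-SVP. Which of the two forming bonds has come further? By this measure, C4-C2 is further along than N3-C5 at the transition state. And how does the new carbon-carbon bond stand against the bond that breaks? Here C4-C2 is further along than N3-C4 at the transition state. Where along the path does the saddle point lie? In the calculation, the transition state is central.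

Now the energies, and with them a convention: the level is ωB97M-V/def2-TZVP//B3LYP-D3(BJ)/def2-SVP in the gas phase and the energies are given in electronic energy, unless something else is named; a barrier is counted from the complex of the two partners.

How high do the barriers of the collection lie? The anchor is a median barrier of the class of 56.5 kcal/mol in electronic energy above the complex of the two partners. Beside it stands a median reaction energy of the class of -6.9 kcal/mol in electronic energy.

What does that yield for this reaction, with its own result set aside? As it turned out, the class card's estimate of 56.5 kcal/mol for the barrier in electronic energy above the complex of the two partners at ωB97M-V/def2-TZVP//B3LYP-D3(BJ)/def2-SVP in the gas phase, made without this reaction, came out exactly right. How good is this way of estimating over the whole collection? The test gives a mean absolute error of 7.3 kcal/mol for the card's own estimate of the barrier in electronic energy (the median of the other members), each member left out in turn.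

And what comes out for the case itself? The path between the two minima has a barrier of 56.5 kcal/mol in electronic energy above the complex of the two partners at ωB97M-V/def2-TZVP//B3LYP-D3(BJ)/def2-SVP in the gas phase. The product end brings a reaction energy of -7.2 kcal/mol in electronic energy between the minima at the two ends of the path at ωB97M-V/def2-TZVP//B3LYP-D3(BJ)/def2-SVP in the gas phase.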